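How much does the barrier of this step depend on the level of theory?

Good question, and we begin with the drawn structures: `Brc1ccc(C[C:5]#[CH:1])cc1.C[S:4][OH:3]>>C[S@:4](/[CH:1]=[CH:5]/Cc1ccc(Br)cc1)=[O:3]`. In the alkyne, C1 is the end carbon and carries one hydrogen, while C5 carries a methylene group that leads to a benzene ring with a bromine on it. In the other molecule, S4 carries a methyl group and O3, and O3 carries H3. Two bonds form, C1-S4 and C5-H3, and O3-H3 breaks. C5-C1 is drawn triple on the left and double on the right, and S4-O3 goes from single to double. The step drawn here, read from left to right, is a syn addition of a sulfenic acid to an alkyne over five centres, giving the vinyl sulfoxide.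

The saddle point and the minima on both sides of it were optimised at B3LYP-D3(BJ)/def2-SVP, and each other level is a single point on those geometries. Two questions stand open. What does going from that level to each of the others do to the barrier? And how high is the barrier at each of them?

The level here is B3LYP-D3(BJ)/def2-SVP in the gas phase and the kind of energy electronic energy, save where another is named; a barrier is measured from the separated molecules. The names pair up: B3LYP/6-31G(d) and B3LYP-D3(BJ)/6-31G(d) share one basis set, and M06-2X/def2-TZVP and PBE0-D3(BJ)/def2-TZVP share another.

Take the shifts one level at a time, beginning with the opening pair. Set against B3LYP-D3(BJ)/def2-SVP, B3LYP/6-31G(d)//B3LYP-D3(BJ)/def2-SVP raises the barrier, counted from the separated molecules, by 6.7 kcal/mol, both in electronic energy in the gas phase. For its partner, set against B3LYP-D3(BJ)/def2-SVP, B3LYP-D3(BJ)/6-31G(d)//B3LYP-D3(BJ)/def2-SVP moves the barrier, counted from the separated molecules, by 0.5 kcal/mol, which counts as about the same, both in electronic energy in the gas phase. In the second pair, set against B3LYP-D3(BJ)/def2-SVP, M06-2X/def2-TZVP//B3LYP-D3(BJ)/def2-SVP raises the barrier, counted from the separated molecules, by 7.3 kcal/mol, both in electronic energy in the gas phase. For the remaining level, set against B3LYP-D3(BJ)/def2-SVP, PBE0-D3(BJ)/def2-TZVP//B3LYP-D3(BJ)/def2-SVP moves the barrier, counted from the separated molecules, by 1.0 kcal/mol, which counts as about the same, both in electronic energy in the gas phase.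

Now the barriers themselves. The barrier in electronic energy above the separated molecules in the gas phase, always with the saddle point and the minima on both sides as optimised at B3LYP-D3(BJ)/def2-SVP, comes to 8.7 kcal/mol at B3LYP-D3(BJ)/def2-SVP, 15.4 kcal/mol at B3LYP/6-31G(d), 9.2 kcal/mol at B3LYP-D3(BJ)/6-31G(d), 16.0 kcal/mol at M06-2X/def2-TZVP and 7.7 kcal/mol at PBE0-D3(BJ)/def2-TZVP.

That leaves the other end of the path: where does the vinyl sulfoxide `C[S@@](=O)/C=C/Cc1ccc(Br)cc1` lie against the two starting molecules? The calculation gives a -27.5 kcal/mol reaction energy between the separate, relaxed molecules of the two sides, in electronic energy at B3LYP-D3(BJ)/def2-SVP in the gas phase. Taking the single points in the same sequence, next comes a -26.3 kcal/mol reaction energy between the separate, relaxed molecules of the two sides, in electronic energy at B3LYP/6-31G(d)//B3LYP-D3(BJ)/def2-SVP in the gas phase. Its partner in the pair yields a -32.8 kcal/mol reaction energy between the separate, relaxed molecules of the two sides, in electronic energy at B3LYP-D3(BJ)/6-31G(d)//B3LYP-D3(BJ)/def2-SVP in the gas phase. The second pair opens with a -29.7 kcal/mol reaction energy between the separate, relaxed molecules of the two sides, in electronic energy at M06-2X/def2-TZVP//B3LYP-D3(BJ)/def2-SVP in the gas phase. The round closes with a -39.3 kcal/mol reaction energy between the separate, relaxed molecules of the two sides, in electronic energy at PBE0-D3(BJ)/def2-TZVP//B3LYP-D3(BJ)/def2-SVP in the gas phase.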